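`CC(=O)[N-:7]/[N+:5](C)=[N:2]/C.COC(=O)O[CH:1]=[CH2:8]`

Two bonds have to be made, N2-C8 and N7-C1, and two double bonds give way, N2-N5 and C8-C1, each of which drops to a single bond: `CC(=O)[N-:7]/[N+:5](C)=[N:2]/C.COC(=O)O[CH:1]=[CH2:8]>>COC(=O)O[C@@H:1]1[N:7](C(C)=O)[N:5](C)[N:2](C)[CH2:8]1`. The step drawn here, read from left to right, is a 1,3-dipolar cycloaddition of an azimine to an alkene.

What does the nitrogen partner look like? The molecule `C/[N:2]=[N+:5](\C)[N-:7]C(C)=O` is an open chain of three nitrogens. N2, at one end, carries a methyl group and is joined to N5 by a double bond. N5, the middle nitrogen, carries a second methyl group and the formal positive charge. N7, at the other end, carries the formal negative charge and an acetyl group.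

What does the alkene bring? The molecule `[CH2:8]=[CH:1]OC(=O)OC` is vinyl methyl carbonate. Its double bond joins C1 to C8. C1 carries one hydrogen and the oxygen of the methyl carbonate group, and C8 is a methylene end with two hydrogens.

Which ends are joined to which? N2, the methyl-bearing end of the chain, bonds to C8, the methylene end of the alkene. N7, the acetyl-bearing end, bonds to C1, the carbon with the carbonate oxygen.

What is new in the product? The molecule `COC(=O)O[C@H:1]1[CH2:8][N:2](C)[N:5](C)[N:7]1C(C)=O` has a saturated five-membered ring of C1, N7, N5, N2 and C8, with three nitrogens in a row and no formal charges. C1 now bears N7 beside the carbonate oxygen and is drawn as a stereocentre, and C8 now bears N2.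

Gas phase, electronic energies, barriers from the separated molecules; the geometries come from B3LYP-D3(BJ)/def2-SVP. The path computed for this step runs through the exo saddle point. +7.5 kcal/mol: by so much this step's barrier moves from B3LYP-D3(BJ)/def2-SVP, 5.8 kcal/mol, to ωB97M-V/def2-TZVP, 13.3 kcal/mol. Over 154 steps of the class, computed alike, that change has a median of +7.6 kcal/mol; its middle eight tenths run from +5.4 kcal/mol to +9.5 kcal/mol: this step lies inside that span. Add the class's median to a barrier at B3LYP-D3(BJ)/def2-SVP: in eight of ten or more of these steps the sum lay within 2.2 kcal/mol of the barrier at ωB97M-V/def2-TZVP; on a next step of the class allow for as much. Tried on this step: 13.4 kcal/mol expected, 13.3 kcal/mol found at ωB97M-V/def2-TZVP: off by 0.1 kcal/mol, inside the allowance.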